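`CC(=O)[N-:7][N+:6](C)=[CH2:1].COC[CH:5]=[CH2:2]`

How high is the barrier of this step, how long are its forming bonds at the transition state, and where on the path does that transition state stand?

On seeing the structures the forecaster reasoned that the methylene carbon C1 on the positively charged N6 would be the electrophilic end of the dipole. It reasoned that C1 would attack the unsubstituted alkene carbon C2, which it judged the more nucleophilic and more open end. The forecaster pictured partial positive character left at the substituted carbon C5 for the anionic N7 to capture. The forecaster argued that the acetyl group would lower the nucleophilicity of N7 while C1 would stay strongly electrophilic. It therefore expected the carbon-carbon contact to be clearly shorter than the nitrogen-carbon contact at the transition state, with both contacts still long. For the barrier, the forecaster reasoned that three things should decide its height: an alkene with no conjugating substituent, a moderately stabilised dipole and a very accessible unsubstituted C1. The forecaster argued that the step should release a great deal of energy because two new single bonds would replace a pi bond and a charge-separated dipole. It concluded that the transition state should sit early on the path.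

The step drawn here, read from left to right, is a 1,3-dipolar cycloaddition of an azomethine imine to an alkene.

Partner A is `[CH2:1]=[N+:6](C)[N-:7]C(C)=O`, which bears C1, N6 and N7, and partner B is `[CH2:2]=[CH:5]COC`, which bears C2 and C5. Partner A carries the acetyl group on N7 and a methyl group on N6, and N6 is doubly bonded to C1 as drawn. Partner B carries the methoxymethyl group on C5, and C2 is its terminal methylene carbon. The new bonds are C1-C2 and N7-C5, while C1-N6 and C2-C5 each drop to a single bond. The product is a five-membered ring with two neighbouring nitrogens, one bearing the acetyl group and the other the methyl group.

The path runs in one stage. Its transition state has the exo shape.

The geometry of that saddle point comes first. The optimised structure has C1-C2 at 2.19 Å at the transition state. The forecast of 2.18 Å for C1-C2 came out 0.01 Å too short, which counts as a hit. For the bond to nitrogen, the same structure has N7-C5 at 2.36 Å. The forecast of 2.42 Å for N7-C5 came out 0.06 Å too long, which counts as a hit. In the finished ring the two bonds stand at C1-C2 at 1.54 Å at the product end of the path and N7-C5 at 1.47 Å.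

Now the energies. Barriers are counted from the separated molecules; unless something else is named they are given in electronic energy, in the gas phase, at ωB97M-V/def2-TZVP//B3LYP-D3(BJ)/def2-SVP. The frontier orbitals of the two molecules open this part of the answer. Partner A has the HOMO of partner A at -6.0 eV at B3LYP-D3(BJ)/def2-SVP and the LUMO of partner A at -1.7 eV at B3LYP-D3(BJ)/def2-SVP. Partner B has the HOMO of partner B at -7.0 eV at B3LYP-D3(BJ)/def2-SVP and the LUMO of partner B at 0.3 eV at B3LYP-D3(BJ)/def2-SVP. Pairing the orbitals across the two molecules gives the next comparison. The gap from the HOMO of partner A to the LUMO of partner B at B3LYP-D3(BJ)/def2-SVP, 6.3 eV, is larger than the gap from the HOMO of partner B to the LUMO of partner A at B3LYP-D3(BJ)/def2-SVP, 5.3 eV.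

The cost of reaching the saddle point can be split into the price of bending each molecule and the attraction between the bent molecules. The 14.0 kcal/mol of electronic energy to distort partner A, the 6.8 kcal/mol of electronic energy to distort partner B and the electronic interaction energy of -15.4 kcal/mol between them add up to the barrier of 5.4 kcal/mol in electronic energy above the separated molecules at B3LYP-D3(BJ)/def2-SVP in the gas phase. For the height of the barrier itself, the calculation gives a barrier of 11.4 kcal/mol in electronic energy above the separated molecules at ωB97M-V/def2-TZVP//B3LYP-D3(BJ)/def2-SVP in the gas phase. The blind forecast of 14.5 kcal/mol for the barrier in electronic energy above the separated molecules at ωB97M-V/def2-TZVP//B3LYP-D3(BJ)/def2-SVP in the gas phase came out 3.1 kcal/mol too high.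

The whole step, from one side of the equation to the other, comes with a reaction energy of -53.5 kcal/mol in electronic energy between the separate, relaxed molecules of the two sides at ωB97M-V/def2-TZVP//B3LYP-D3(BJ)/def2-SVP in the gas phase.

The last question is how far the bonds have come at the saddle point. The bond orders are of Wiberg's kind, in the IAO basis and the charges are IAO charges, at B3LYP-D3(BJ)/def2-SVP. The new bonds appear there as C1-C2 with a bond order of 0.36 at the transition state and N7-C5 with a bond order of 0.24. The other two changing bonds appear as C1-N6 with a bond order of 1.40 and C2-C5 with a bond order of 1.58. On the nitrogen end of the dipole, the computed charges are N7 with a charge of -0.41 e at the reactant end of the path and N7 with a charge of -0.33 e at the transition state. As for progress, C1-C2 has covered 36% of the way to its product bond order, and N7-C5 has covered 25% of the way to its product bond order. On average the two forming bonds stand at 31% of their change in bond order. The blind forecast that the transition state would be early holds: the saddle point is early.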